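`[CH2:7]=[CH2:5].CO[N:6]=[N+:2]=[N-:4]`

Two bonds have to be made: C7-N4 forms and C5-N6 forms. No bond of either partner is cut as drawn. The partners are ethene, `[CH2:7]=[CH2:5]`, and an azide that carries a methoxy group on N6, `CO[N:6]=[N+:2]=[N-:4]`. The product is `CO[N:6]1[N:2]=[N:4][CH2:7][CH2:5]1`.

What can be read off the drawings? In the azide the three nitrogen atoms stand in a chain, with N2 in the middle bearing the positive formal charge and N4 at the end bearing the negative one. N6 is the end that holds the methoxy oxygen. Each end of the chain meets one methylene carbon of ethene. The drawn product is a ring of five members, made up of N6, N2, N4, C7 and C5.

What becomes of the bonds that were already there? C5-C7 drops to a single bond. N6-N2 drops to a single bond as well. In the product both formal charges are gone, and the methoxy group still sits on N6.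

Three things are open. How high is the climb? Where on the path does its top lie? And how do the two new bonds stand against each other when the top is reached?

Some conventions come before any number. For the bonds, bond orders are Wiberg bond orders in the IAO basis. For the energies, what follows is electronic energy at B3LYP-D3(BJ)/def2-SVP in the gas phase wherever nothing else is named, with each barrier counted from the complex of the two partners.

Now the path can be walked from the reactant end. The thing to watch is the pair of gaps between the ends of the azide and the two carbons of ethene. The computed path shows that at 25% of the stretch of the path in which the bonds change the electronic energy at B3LYP-D3(BJ)/def2-SVP in the gas phase is 11.0 kcal/mol above the complex of the two partners, with C7-N4 at 2.41 Å (bond order 0.16), C5-N6 at 2.37 Å (0.15).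

Where is the top of the climb? In the calculation the transition state comes at 42% of the stretch of the path in which the bonds change. The reacting atoms form a ring of five atoms there. As a verdict on its place, judged by how far the bond changes have come, the transition state is early.

How do the two new bonds compare at that place? According to the bond orders, C7-N4 and C5-N6 are about equally far along at the transition state.

What lies just beyond the top? The same two gaps are the thing to look at again, along with the energy. On the product side, at 48% of the stretch of the path in which the bonds change the electronic energy at B3LYP-D3(BJ)/def2-SVP in the gas phase is 12.6 kcal/mol above the complex of the two partners, with C7-N4 at 2.13 Å (bond order 0.40), C5-N6 at 2.13 Å (0.36).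

Does the path show a pause between one bond change and the next? The computed profile says that along the path the bonds change in one stage.

How high, then, is the climb? The path's own top corresponds to a barrier of 13.0 kcal/mol in electronic energy above the complex of the two partners at B3LYP-D3(BJ)/def2-SVP in the gas phase. A second energy evaluation on the same geometries yields a barrier of 16.6 kcal/mol in electronic energy above the complex of the two partners at ωB97M-V/def2-TZVP//B3LYP-D3(BJ)/def2-SVP in the gas phase.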